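`CC(C)(C)[C@H:8]([CH:2]=[CH2:6])[O:3][C:9](C)=[CH2:4]>>CC(C)(C)/[CH:8]=[CH:2]\[CH2:6][CH2:4][C:9](C)=[O:3]`

`C[C:9]([O:3][C@H:8](OC(F)(F)F)[CH:2]=[CH2:6])=[CH2:4]>>C[C:9](=[O:3])[CH2:4][CH2:6]/[CH:2]=[CH:8]\OC(F)(F)F`

The two reactions shown share their class: either one, taken from left to right as drawn, is a Claisen-type [3,3]-sigmatropic rearrangement of an allyl vinyl or allyl aryl ether, sulfide or amine.

The single change between the two reactions is the group on C8: a tert-butyl group in the tert-butyl member, a trifluoromethoxy group in the trifluoromethoxy member. The first is attached through a carbon atom, the second through an oxygen atom. On the left-hand side of each reaction stands an ether in which O3 joins C8 to C9. C8 also carries a vinyl unit, with C2 bonded to C8 and C6 as its methylene end. C9 carries a methyl group and is double-bonded to the methylene end C4. On the right-hand side stands an open-chain ketone with C9 as its carbonyl carbon, and the chain runs from C9 through C4, C6 and C2 to C8. The right-hand side has a new bond, C4-C6, and O3-C8 is gone. C9-O3 rises to a double bond, and C8-C2 rises to a double bond. C4-C9 drops to a single bond, and C2-C6 drops to a single bond. The changed group stands on C8 on both sides, directly on an atom whose bonds change.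

A reaction energy is, for both members, the difference between the reactant and the product, each at its lowest located minimum, left-hand side subtracted from right-hand side; which member has the lower, that is the more negative, reaction energy is said only for differences above 1.0 kcal/mol; the four numbers rest on the structures optimised at B3LYP-D3(BJ)/def2-SVP; what is compared throughout is the electronic reaction energy in the gas phase.

For the reaction energy at B3LYP-D3(BJ)/def2-SVP the calculation returns -16.5 kcal/mol for the tert-butyl member and -18.5 kcal/mol for the trifluoromethoxy member; the trifluoromethoxy member's reaction energy is the lower of the two, by 2.0 kcal/mol.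

At ωB97M-V/def2-TZVP the reaction energy of the tert-butyl member is -15.6 kcal/mol and that of the trifluoromethoxy member -18.4 kcal/mol; the two differ by 2.8 kcal/mol, with the trifluoromethoxy member the lower.

The difference, the trifluoromethoxy member's reaction energy less the tert-butyl member's, is what a formal exchange would cost or give: the trifluoromethoxy member's reaction forwards together with the tert-butyl member's backwards.

As the level changes, the tert-butyl member's reaction energy shifts by +0.9 kcal/mol, the trifluoromethoxy member's by +0.1 kcal/mol; the difference between the two changes by 0.8 kcal/mol, from -2.0 kcal/mol to -2.8 kcal/mol.

Within the class (1,459 counted pairs from 1,490 reactions), the median shift of a reaction energy is 1.1 kcal/mol in size, the median change of a difference 0.7 kcal/mol; eight in ten differences change by 1.5 kcal/mol or less; for the 1,071 pairs that can be ranked at B3LYP-D3(BJ)/def2-SVP, the ranking at ωB97M-V/def2-TZVP is the same in 929, reversed in 1 and too close to call in 141; that count includes this pair.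

For one more pair from the class, estimate the difference at ωB97M-V/def2-TZVP by the one at B3LYP-D3(BJ)/def2-SVP; eight times out of ten the two lie within 1.5 kcal/mol; of the 1,071 ranked pairs the ranking survives in 929; single reaction energies are shifted more, but less than twice as much: 1.1 kcal/mol against 0.7 kcal/mol in the median; the counts compare one setting with the other and give no verdict on either level.

In this pair the difference changes by 0.8 kcal/mol, within the rule's 1.5 kcal/mol; the ranking is the same both times: the trifluoromethoxy member lies lower at B3LYP-D3(BJ)/def2-SVP and at ωB97M-V/def2-TZVP.

How often such an estimate holds was counted on some computed cases of the class; for further cases it may hold less often.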